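Question: how far along its path does the saddle point of this step lie, and where does that place it among the steps of its class?

At the reactant end of the path, before any bond has started to change, two molecules stand as drawn on the left of `COc1ccc(/[CH:3]=[N+:8](/C)[O-:4])cc1.C[C:1]#[CH:7]>>COc1ccc([C@@H:3]2[N:8](C)[O:4][C:1](C)=[CH:7]2)cc1`. The step drawn here, read from left to right, is a 1,3-dipolar cycloaddition of a nitrone to an alkyne.

The nitrone is `COc1ccc(/[CH:3]=[N+:8](/C)[O-:4])cc1`. Its carbon C3 bears one hydrogen and a phenyl ring, and that ring carries a methoxy group para to C3. C3 is double-bonded to N8, which also carries a methyl group and O4. As drawn, N8 holds a formal positive charge and O4 a formal negative charge, and O4 has no other substituent. The alkyne is `[CH:7]#[C:1]C`, propyne. Its triple bond joins C1, which bears a methyl group, to C7, a terminal carbon with one hydrogen.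

Across the arrow stands the product, `COc1ccc([C@H:3]2[CH:7]=[C:1](C)[O:4][N:8]2C)cc1`. Two bonds form. C3-C7 is a new bond between the nitrone carbon and the terminal alkyne carbon. O4-C1 is a new bond between the nitrone oxygen and the methyl-bearing alkyne carbon. C3-N8 drops to a single bond, and C7-C1 drops to a double bond. No bond breaks as drawn: N8 and O4 stay joined, and the product carries no formal charges. The atoms C3, N8, O4, C1 and C7 close up through the two new bonds, so the product holds a five-membered ring with nitrogen and oxygen as neighbours. In that ring C3 has four different substituents: its hydrogen, the methoxy-substituted phenyl ring, N8 and C7. The product is drawn with one configuration at that centre. N8 keeps its methyl group, C1 keeps its methyl group and now stands beside O4, and C7 keeps its hydrogen. The ring's one double bond lies between C1 and C7.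

At B3LYP-D3(BJ)/def2-SVP in the gas phase: electronic energies, counted from the complex of the two partners; a bond's progress is the share made of its change in Wiberg bond order between the path's two ends. The barrier comes to 20.6 kcal/mol, the reaction energy to -34.7 kcal/mol. The saddle point in numbers: C3-C7 2.17 Å (bond order 0.35) and O4-C1 2.11 Å (bond order 0.31). 33%: so far, on the mean, the two forming bonds have come at the saddle point; over 223 steps of the class, computed alike, the median is 31%, and the middle eight tenths run from 28% to 33%: this step lies at the upper edge of that span, within a point of its end. Cut in two at their median reaction energy, -43.3 kcal/mol, these steps part so: the more downhill half has its saddle points at a median of 29%, the other half at 32%: in this class the bonds have come less far at the saddle points of the more downhill steps; this step is of the less downhill half. Beside two other classes computed alike, from the most downhill on, each with its median reaction energy and the median of how far the bonds have come at its saddle points: this step's own class, 223 steps: -43.3 kcal/mol, 31%; 195 steps of the kind a rearrangement of an isocyanide to a nitrile: -19.3 kcal/mol, 61%; 508 steps of the kind a [1,5]-sigmatropic hydrogen shift: -3.4 kcal/mol, 49%. Within 3 points of the median of this step's class: there lie eight of ten or more of its steps, and so much a next step of the class has to allow for; less far the more downhill that next step is.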